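The drawing `c1ccc([N-:8][N+:4]#[CH:1])cc1.C1CC1[CH:2]=[CH2:5]>>c1ccc([N:8]2[N:4]=[CH:1][C@H:2](C3CC3)[CH2:5]2)cc1` puts a phenyl ring on N8 and a lone hydrogen on C1, with N4 between them. On the alkene, C2 carries a cyclopropyl ring and C5 is a bare methylene end. The step drawn here, read from left to right, is a 1,3-dipolar cycloaddition of a nitrile imine to an alkene. Two new bonds form, C1-C2 and N8-C5, and C2-C5 drops to a single bond while C1-N4 drops from a triple to a double bond. The product holds a ring of five atoms.

The forecaster reasoned that this dipole would be reactive and high in energy. It expected bending the linear dipole to cost little. It thought the phenyl group on N8 would make the dipole a little less reactive. The cyclopropyl group should add little to the climb, so the barrier should be low. For the whole step, the forecaster argued that trading pi bonds for two strong single bonds would release a great deal of energy. Relief of the charge separation in the dipole should add to that. The lost conjugation of the phenyl group and the new ring should take back only a little, so the step should run strongly downhill.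

Now the climb itself. Unless something else is named, an energy here is an electronic energy at ωB97M-V/def2-TZVP on geometries from B3LYP-D3(BJ)/def2-SVP in the gas phase and a barrier is counted from the separated molecules. The calculation gives the step a barrier of 8.4 kcal/mol at ωB97M-V/def2-TZVP//B3LYP-D3(BJ)/def2-SVP in the gas phase, in electronic energy, above the separated molecules. The blind forecast of 11.0 kcal/mol for the barrier in electronic energy above the separated molecules at ωB97M-V/def2-TZVP//B3LYP-D3(BJ)/def2-SVP in the gas phase lies 2.6 kcal/mol over the calculated value.

Next, keep the structures and change the method: on the geometries optimised at B3LYP-D3(BJ)/def2-SVP, the saddle point's and those of the minima on both sides, the barrier in electronic energy above the separated molecules in the gas phase comes to 5.0 kcal/mol at B3LYP-D3(BJ)/def2-SVP, 10.5 kcal/mol at B3LYP/6-31G(d), 7.9 kcal/mol at M06-2X/6-311+G(d,p), 7.5 kcal/mol at ωB97X-D/def2-SVP and 8.4 kcal/mol at ωB97M-V/def2-TZVP. Each method can then be set against the one that built the structures. With B3LYP-D3(BJ)/def2-SVP as the reference, B3LYP/6-31G(d)//B3LYP-D3(BJ)/def2-SVP gives a barrier, counted from the separated molecules, that is 5.5 kcal/mol higher, in electronic energy in the gas phase. Next in line, with B3LYP-D3(BJ)/def2-SVP as the reference, M06-2X/6-311+G(d,p)//B3LYP-D3(BJ)/def2-SVP gives a barrier, counted from the separated molecules, that is 2.9 kcal/mol higher, in electronic energy in the gas phase. Likewise, with B3LYP-D3(BJ)/def2-SVP as the reference, ωB97X-D/def2-SVP//B3LYP-D3(BJ)/def2-SVP gives a barrier, counted from the separated molecules, that is 2.5 kcal/mol higher, in electronic energy in the gas phase.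

Last comes the surrounding medium. The barrier, counted from the separated molecules, rises by 1.6 kcal/mol on the way from the gas phase into a conductor-like polarizable continuum model of acetonitrile, at B3LYP-D3(BJ)/def2-SVP, in electronic energy. With the other model of that solvent, the barrier, counted from the separated molecules, moves by 0.9 kcal/mol on the way from the gas phase into the SMD (solvation model based on density) continuum model of acetonitrile, at B3LYP-D3(BJ)/def2-SVP, in electronic energy: the two values count as about the same. For the second solvent, the barrier, counted from the separated molecules, moves by 0.9 kcal/mol on the way from the gas phase into a conductor-like polarizable continuum model of toluene, at B3LYP-D3(BJ)/def2-SVP, in electronic energy: the two values count as about the same. With that solvent's other model, the barrier, counted from the separated molecules, moves by 0.4 kcal/mol on the way from the gas phase into the SMD (solvation model based on density) continuum model of toluene, at B3LYP-D3(BJ)/def2-SVP, in electronic energy: the two values count as about the same.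

That leaves where the step leads. The step comes out with a reaction energy of -67.4 kcal/mol at ωB97M-V/def2-TZVP//B3LYP-D3(BJ)/def2-SVP in the gas phase, in electronic energy, between the separate, relaxed molecules of the two sides. The blind forecast of -47.0 kcal/mol for the reaction energy in electronic energy between the separate, relaxed molecules of the two sides at ωB97M-V/def2-TZVP//B3LYP-D3(BJ)/def2-SVP in the gas phase lies 20.4 kcal/mol over the calculated value. The path has a reaction energy of -63.0 kcal/mol at ωB97M-V/def2-TZVP//B3LYP-D3(BJ)/def2-SVP in the gas phase, in electronic energy, between the minima at the two ends of the path. The path also has a reaction energy of -57.3 kcal/mol at B3LYP-D3(BJ)/def2-SVP in the gas phase, in electronic energy, between the minima at the two ends of the path.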